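The azide `Fc1c(F)c(F)c([N:5]=[N+:9]=[N-:6])c(F)c1F` carries a pentafluorophenyl ring on N5, has N9 in the middle and ends in N6. The alkene `O=C[CH:3]=[CH2:7]` carries a formyl group on C3, and its other end, C7, is a methylene end.

What must change to reach the product? The right-hand side is `O=C[C@H:3]1[N:6]=[N:9][N:5](c2c(F)c(F)c(F)c(F)c2F)[CH2:7]1`. N5-C7 forms, N6-C3 forms, and a ring of five atoms closes through C3, N6, N9, N5 and C7. C7-C3 drops to a single bond, and N5-N9 drops to a single bond. As drawn, from left to right, this step is a 1,3-dipolar cycloaddition of an azide to an alkene.

How high should the climb be? The forecaster reasoned that the pentafluorophenyl group would lower both frontier orbitals of the azide. It reasoned that the formyl group would lower those of the alkene. Two such electron-poor partners should pair poorly in either direction. The forecaster mistakenly judged that N6 on C3 would be the weaker electronic match, though this orientation in fact pairs the azide's nucleophilic end, N5, with the alkene's electrophilic end, C7. On the forecaster's reasoning, a barrier above that of a plain aryl azide with a plain alkene would be the result.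

And how much energy should the step release? The forecaster reasoned that trading two pi bonds for two new sigma bonds would be downhill. The new ring, the lost conjugation of the formyl group and the lost delocalization of the dipole should pay some of that back. An exothermic reaction energy would remain.

What height comes out? The setting, unless another is named: electronic energy, ωB97M-V/def2-TZVP//B3LYP-D3(BJ)/def2-SVP, the gas phase, with a barrier measured from the separated molecules. The calculation gives a barrier of 15.4 kcal/mol above the separated molecules, in electronic energy at ωB97M-V/def2-TZVP//B3LYP-D3(BJ)/def2-SVP in the gas phase. The blind forecast of 19.0 kcal/mol for the barrier in electronic energy above the separated molecules at ωB97M-V/def2-TZVP//B3LYP-D3(BJ)/def2-SVP in the gas phase turned out 3.6 kcal/mol too high.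

From where is that barrier counted? The separated molecules are one zero, and the complex of the two partners at the reactant end of the path is another. The same saddle point then carries a barrier of 20.1 kcal/mol above the complex of the two partners, in electronic energy at ωB97M-V/def2-TZVP//B3LYP-D3(BJ)/def2-SVP in the gas phase. The gap between the two zeros can also be read at the level of the geometries. Counted from the complex of the two partners the barrier in electronic energy at B3LYP-D3(BJ)/def2-SVP in the gas phase is 7.1 kcal/mol higher than counted from the separated molecules. The depth of the complex is no sharp number here: in a double-zeta basis close partners borrow each other's basis functions, and that lowers both the complex and the transition state by a few kcal/mol against the separated molecules.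

How far does the barrier move with the level? The geometries stay as they are, and only the energy evaluated on them changes. The barrier in electronic energy above the separated molecules in the gas phase, always with the saddle point and the minima on both sides as optimised at B3LYP-D3(BJ)/def2-SVP, comes to 9.5 kcal/mol at B3LYP-D3(BJ)/def2-SVP, 8.3 kcal/mol at B3LYP-D3(BJ)/6-31G(d), 13.8 kcal/mol at B3LYP-D3(BJ)/def2-TZVP, 9.1 kcal/mol at PBE0-D3(BJ)/def2-SVP and 15.4 kcal/mol at ωB97M-V/def2-TZVP. Two shifts change the basis set alone. Going from B3LYP-D3(BJ)/def2-SVP to B3LYP-D3(BJ)/6-31G(d)//B3LYP-D3(BJ)/def2-SVP, in electronic energy in the gas phase, lowers the barrier, counted from the separated molecules, by 1.2 kcal/mol. Going from B3LYP-D3(BJ)/def2-SVP to B3LYP-D3(BJ)/def2-TZVP//B3LYP-D3(BJ)/def2-SVP, in electronic energy in the gas phase, raises the barrier, counted from the separated molecules, by 4.3 kcal/mol. Next comes the shift in the functional alone: going from B3LYP-D3(BJ)/def2-SVP to PBE0-D3(BJ)/def2-SVP//B3LYP-D3(BJ)/def2-SVP, in electronic energy in the gas phase, moves the barrier, counted from the separated molecules, by 0.4 kcal/mol: the two values count as about the same.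

Where does the step lead? The path ends at a reaction energy of -22.3 kcal/mol between the minima at the two ends of the path, in electronic energy at ωB97M-V/def2-TZVP//B3LYP-D3(BJ)/def2-SVP in the gas phase. The calculation also has a reaction energy of -16.8 kcal/mol between the minima at the two ends of the path, in electronic energy at B3LYP-D3(BJ)/def2-SVP in the gas phase. A further figure is a reaction energy of -27.0 kcal/mol between the separate, relaxed molecules of the two sides, in electronic energy at ωB97M-V/def2-TZVP//B3LYP-D3(BJ)/def2-SVP in the gas phase. The blind forecast of -26.0 kcal/mol for the reaction energy in electronic energy between the separate, relaxed molecules of the two sides at ωB97M-V/def2-TZVP//B3LYP-D3(BJ)/def2-SVP in the gas phase turned out 1.0 kcal/mol too high, which counts as a hit.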